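What can be read off the drawing before any number is asked for? In `CO[C:5](C)(C)[C:9]#[N:8]` the carbon C5 bears two methyl groups, a methoxy group and the cyano group, to which it is tied through C9. In `CO[C:5](C)(C)[N+:8]#[C-:9]` the same C5 holds the same three groups, but the two-atom unit is turned round and is attached through N8, which now has a formal positive charge while C9 has a negative one. Two bonds change. C5-C9 breaks. C5-N8 forms. The triple bond between C9 and N8 is drawn on both sides. C5, C9 and N8 make up a ring of three atoms at the transition state.

What would one expect from that alone? The forecaster pictured a bridged arrangement with C5 held weakly by both ends of the cyano unit. It reasoned that positive charge would build up on C5 there, and it thought that the oxygen lone pair and the methyl groups would steady that charge. The forecaster argued that the shift should therefore be easier than for a primary alkyl nitrile. It still expected a high climb, since a whole carbon-carbon bond would have to stretch before the new bond could take over. The forecaster held that the isonitrile would be the less stable isomer, so the transition state should be late. From this it inferred that the breaking of the old bond would run ahead of the making of the new one. The forecaster assumed that no ion pair would be a minimum of its own, so the path should run in one stage.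

To test any of this, one has to know what the words mean: the charges are IAO charges and the bond orders are of Wiberg's kind, in the IAO basis. One has to know the convention of the energies too: unless something else is named, an energy here is an electronic energy at B3LYP-D3(BJ)/def2-SVP in the gas phase, and a barrier is counted from the minimum at the reactant end of the path.

Where do the two contacts of C5 stand in the middle of the migration? The calculation gives that at 50% of the stretch of the path in which the bonds change the electronic energy at B3LYP-D3(BJ)/def2-SVP in the gas phase is 50.9 kcal/mol above the minimum at the reactant end of the path, with C5-N8 at 2.24 Å (bond order 0.23), C5-C9 at 2.32 Å (0.22). What to look at next is the product end, where C5 should have settled on nitrogen. There, at 98% of that stretch the energy is 24.9 kcal/mol, with C5-N8 at 1.55 Å (bond order 0.83), C5-C9 at 2.48 Å (0.04).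

Does the path show any resting place between the two ends? On its shape: the blind forecast that the path would run in one stage holds: the path has a single stage. On the sequence of the two bond changes: the forecast that C5-C9 would change before C5-N8 along the path holds: along the path C5-N8 lags behind C5-C9. Where along this stretch is the top? By the calculation, the transition state comes at 43% of the stretch of the path in which the bonds change. On its position: the blind forecast that the transition state would be late does not hold: judged by how far the bond changes have come, the transition state is central.

How high is the top? The calculation gives a 51.4 kcal/mol barrier in electronic energy above the minimum at the reactant end of the path at B3LYP-D3(BJ)/def2-SVP in the gas phase. Does a second treatment of the same geometries give another height? It gives a 49.9 kcal/mol barrier in electronic energy above the minimum at the reactant end of the path at ωB97M-V/def2-TZVP//B3LYP-D3(BJ)/def2-SVP in the gas phase. On the height: the blind forecast of 33.0 kcal/mol for the barrier in electronic energy above the minimum at the reactant end of the path at B3LYP-D3(BJ)/def2-SVP in the gas phase came out 18.4 kcal/mol too low.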